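A chemist looking at `CC[S+:5]([CH2:7][CH3:2])[CH-:8]CC(C)C` sees a positively charged sulfur, S5, with three carbon groups on it. C8 carries the formal negative charge and an isobutyl group. C7 and C2 make up one of the two ethyl groups on S5, with C7 bound to sulfur and H2 sitting on C2. The step as drawn is `CC[S+:5]([CH2:7][CH3:2])[CH-:8]CC(C)C>>[CH2:2]=[CH2:7].CC[S:5][CH2:8]CC(C)C`. H2-C8 forms, H2-C2 breaks and C7-S5 breaks. Ethylene, `[CH2:2]=[CH2:7]`, and the sulfide `CC[S:5][CH2:8]CC(C)C` come off as the two products. The other member, `CC[S+:5]([CH-:8]c1ccccc1)[CH2:7][CH3:2]`, has a phenyl group on C8 in place of the isobutyl group, and nothing else differs. The change sits on an atom that gains a bond: C8 takes up H2.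

The forecaster pictured C8 as the base that pulls H2 off C2. To the forecaster, an alkyl chain would offer no delocalization, and the charge would stay on C8. In the phenyl member the charge should spread into the ring, and that conjugation should be lost as H2 moved to C8. The forecaster concluded that the phenyl member should have the higher barrier. It expected the isobutyl branch to add too little cost to offset this. It also guessed a figure for the gap between the two barriers.

What follows is electronic energy at ωB97M-V/def2-TZVP on geometries from B3LYP-D3(BJ)/def2-SVP in the gas phase, with each barrier counted from the reactant at its lowest located minimum, wherever nothing else is named. The blind forecast that the isobutyl member would have the lower barrier holds: the barrier in electronic energy above the reactant at its lowest located minimum at ωB97M-V/def2-TZVP//B3LYP-D3(BJ)/def2-SVP in the gas phase for the isobutyl member, 20.3 kcal/mol, is lower than that for the phenyl member, 22.7 kcal/mol. As for the gap, the blind forecast of 6.0 kcal/mol for the gap by which the isobutyl member would lie below the other, both barriers taken in electronic energy above the reactant at its lowest located minimum at ωB97M-V/def2-TZVP//B3LYP-D3(BJ)/def2-SVP in the gas phase, came out 3.6 kcal/mol too large. In the calculation, the barrier in electronic energy above the reactant at its lowest located minimum at ωB97M-V/def2-TZVP//B3LYP-D3(BJ)/def2-SVP in the gas phase of the phenyl member lies 2.4 kcal/mol above that of the isobutyl member. A second pair of barriers stands beside these: the barrier in electronic energy above the reactant at its lowest located minimum at B3LYP-D3(BJ)/def2-SVP in the gas phase for the isobutyl member, 10.9 kcal/mol, is lower than that for the phenyl member, 13.1 kcal/mol.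

Now the transition states, one bond at a time. The isobutyl group and the phenyl group both stand on C8. The next bond to ask about is H2-C8. H2-C8 at the transition state of the phenyl member, 1.63 Å, is shorter than that bond at the transition state of the isobutyl member, 1.69 Å. Bond orders are Wiberg bond orders in the IAO basis, at B3LYP-D3(BJ)/def2-SVP. Then comes H2-C2, the bond that breaks on the other side of the hydrogen. The two members are about the same in the H2-C2 distance, the mean share of their change in bond order that the three forming and breaking bonds have made and the synchronicity, all at the transition state. Within each member, at the transition state of the isobutyl member, H2-C2 and H2-C8 are about equally far along, and at the transition state of the phenyl member, H2-C2 and H2-C8 are about equally far along.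

The third bond is C7-S5, the link to sulfur. C7-S5 is further along than H2-C8 at the transition state of the isobutyl member, and at the transition state of the phenyl member, C7-S5 is further along than H2-C8. Set against the breaking bond to hydrogen, at the transition state of the isobutyl member, H2-C2 is less advanced than C7-S5, and at the transition state of the phenyl member, H2-C2 is less advanced than C7-S5. On the place of the saddle point along the path, the transition state is early in both members.

The step ends at separate ethylene and sulfide, and the reaction energy in electronic energy between the separate, relaxed molecules of the two sides at ωB97M-V/def2-TZVP//B3LYP-D3(BJ)/def2-SVP in the gas phase for the phenyl member, -20.8 kcal/mol, is higher than that for the isobutyl member, -25.9 kcal/mol. Back at the saddle point, the distance to sulfur can be set side by side: C7-S5 at the transition state of the isobutyl member, 2.36 Å, is shorter than that bond at the transition state of the phenyl member, 2.45 Å.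

Does that distance go along with the barrier here?

In this pair the lower barrier in electronic energy above the reactant at its lowest located minimum at ωB97M-V/def2-TZVP//B3LYP-D3(BJ)/def2-SVP in the gas phase goes with the shorter C7-S5 distance at the transition state.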